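`COc1ccc([C:3](=[O:8])[CH:6]=[C:2]=[O:7])cc1.[CH2:10]=[O:9]`

Look for two new bonds, O8-C10 and C2-O9, in this reaction: `COc1ccc([C:3](=[O:8])[CH:6]=[C:2]=[O:7])cc1.[CH2:10]=[O:9]>>COc1ccc([C:3]2=[CH:6][C:2](=[O:7])[O:9][CH2:10][O:8]2)cc1`. As drawn, from left to right, this step is a [4+2] cycloaddition of an alpha-oxoketene with a carbonyl compound to a 1,3-dioxin-4-one.

What stands on the left? You have two molecules there. One is `COc1ccc([C:3](=[O:8])[CH:6]=[C:2]=[O:7])cc1`: a benzene ring with a methoxy group, and para to that group a chain of three carbons, C3, C6 and C2. C3 is a ketone carbon, joined to the benzene ring and double-bonded to O8. C6 carries one hydrogen. C2 is the ketene carbon, with double bonds to C6 and to O7. The other molecule is `[CH2:10]=[O:9]`, formaldehyde, with C10 double-bonded to O9 and two hydrogens on C10.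

And the right side? You find one molecule, `COc1ccc([C:3]2=[CH:6][C:2](=[O:7])[O:9][CH2:10][O:8]2)cc1`, built on a six-membered ring with two oxygens in it. Follow that ring and you meet C3, C6, C2, O9, C10 and O8.

Which bonds are gone? As drawn, none breaks outright. O8-C3 drops to a single bond, C6-C2 drops to a single bond, and C10-O9 drops to a single bond. C3-C6 rises to a double bond.

What sits at the reacting atoms on the product side? C3 bears the methoxyphenyl group and O8. C2 bears O7 and O9, which makes it the carbon of an ester group inside the ring. C10 is a methylene carbon between O8 and O9.

Both levels are run on one set of geometries, from B3LYP-D3(BJ)/def2-SVP; a reaction energy is the difference between the separate, relaxed molecules of the two sides; the energies are electronic, in the gas phase. For this step the calculation gives a reaction energy of -37.8 kcal/mol at M06-2X/def2-TZVP and of -35.0 kcal/mol at ωB97M-V/def2-TZVP; the shift is +2.8 kcal/mol. In this class, with 473 steps counted, shifts run from +1.2 kcal/mol to +2.5 kcal/mol in eight cases of ten, with a median of +1.9 kcal/mol; this step, one of those counted, lies over that span. For a further step of this class, add 1.9 kcal/mol to the value at M06-2X/def2-TZVP, and the result estimates its reaction energy at ωB97M-V/def2-TZVP, usually to within 0.7 kcal/mol (how far the span above reaches from its median); such a margin covers the move from one level to the other and says nothing of the error left at the second. On this step: -37.8 kcal/mol plus 1.9 kcal/mol gives -35.9 kcal/mol; the value computed at ωB97M-V/def2-TZVP is -35.0 kcal/mol, a gap of 0.9 kcal/mol, outside the margin.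

How often such an estimate holds was counted on some computed cases of the class; for further cases it may hold less often.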